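At the reactant end of the path stand the two partners, a small sulfine and a substituted alkene, and the reaction as drawn is `C[C:3](C)=[S+:8][O-:7].CC[C:6](C(=O)OC)=[CH2:4]>>CC[C@@:6]1(C(=O)OC)[C:3](C)(C)[S:8][O:7][CH2:4]1`.

As drawn, from left to right, this step is a 1,3-dipolar cycloaddition of a sulfine (a thiocarbonyl oxide) to an alkene.

Which bonds have to change? In the sulfine, C3 carries two methyl groups and a double bond to S8. S8 bears the positive charge, and O7, attached to S8, bears the negative charge. In the alkene, C6 carries an ethyl group and the ester group, and a double bond joins it to the methylene end, C4. The drawn product is a ring of five atoms: going round from C3 one meets S8, O7, C4 and C6, and then C3 again. Two bonds form, C3-C6 and O7-C4. C3-S8 drops to a single bond, and C6-C4 drops to a single bond. S8 and O7 stay joined in the ring, and their formal charges are gone. C6 ends up with four carbon neighbours: the ethyl carbon, the ester carbon, C4 and C3. C3 ends up with its two methyl carbons, C6 and S8.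

What is there to watch along the path? The new bonds can be followed by their lengths and bond orders, and the bond orders are of Wiberg's kind, in the IAO basis and the charges are IAO charges. The other thing to follow is the energy: energies are given in electronic energy at B3LYP-D3(BJ)/def2-SVP in the gas phase, unless something else is named, and a barrier is counted from the complex of the two partners. The two distances to watch are C3-C6 and O7-C4. At 27% of the stretch of the path in which the bonds change the electronic energy at B3LYP-D3(BJ)/def2-SVP in the gas phase is 14.9 kcal/mol above the complex of the two partners, with C3-C6 at 2.73 Å (bond order 0.11), O7-C4 at 2.11 Å (0.25).

How high does the path reach? Its top is the transition state, which is endo and has the ester carbonyl group s-trans to the C6-C4 double bond, with the reacting atoms in a ring of five atoms. The calculation gives a barrier in electronic energy above the complex of the two partners at B3LYP-D3(BJ)/def2-SVP in the gas phase that comes to 19.0 kcal/mol. Beside it stands a barrier in electronic energy above the complex of the two partners at ωB97M-V/def2-TZVP//B3LYP-D3(BJ)/def2-SVP in the gas phase that comes to 27.9 kcal/mol.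

Where on the path does this top lie? The transition state lies at 44% of the stretch of the path in which the bonds change. Judged by how far the bond changes have come, the transition state is central.

Do the two new bonds change together or one after the other? At the transition state, C3-C6 is less advanced than O7-C4. Taking each bond on its own, O7-C4 is half changed at 42% of the stretch of the path in which the bonds change, and C3-C6 is half changed at 62% of that stretch.

How many stages does the path have, and does an intermediate stand anywhere between the two partners and the ring? The path has a single stage.

The same two distances are the things to look at next, now on the descent from the transition state. At 75% of the stretch of the path in which the bonds change the electronic energy at B3LYP-D3(BJ)/def2-SVP in the gas phase is 5.7 kcal/mol above the complex of the two partners, with C3-C6 at 2.18 Å (bond order 0.63), O7-C4 at 1.47 Å (0.91). At 75% of that stretch the path is not yet at its end: the energy there lies 26.0 kcal/mol above the minimum at the product end of the path. The step as a whole carries a reaction energy in electronic energy between the minima at the two ends of the path at B3LYP-D3(BJ)/def2-SVP in the gas phase that comes to -20.3 kcal/mol.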